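`O[C:7]1=[CH:9]CN[CH:1]=[N:3]1`

A hydroxyl group sits on C7 of `O[C:7]1=[CH:9]CN[CH:1]=[N:3]1`, and the ring nitrogen N3 stands next to it; the step leads to `O[C:7]1=[N:3][CH:1]2NC[CH:9]21`. The bonds that change in this step: a carbon-carbon bond forms, a carbon-nitrogen single bond becomes a double bond, a carbon-carbon double bond becomes a single bond and a carbon-nitrogen double bond becomes a single bond; the members of its class, steps that start from one molecule, drawn from a public data set and recomputed here, share this pattern. Of a structure only the changing bonds, and which of them have an atom in common, decide on membership; 10 non-hydrogen atoms is the largest member's size. The reactant is a six-membered ring with two nitrogen atoms. C7 bears the hydroxyl group, is doubly bonded to C9 and is singly bonded to N3. C9 carries one hydrogen and a methylene group. That methylene group is bonded to a ring amine nitrogen with its own hydrogen, and this nitrogen is bonded to C1. C1 carries one hydrogen and is doubly bonded to N3, which bears no hydrogen. C1 and C9 stand opposite each other in the ring. The new bond C1-C9 forms across the ring. C7-C9 drops to a single bond, C7-N3 rises to a double bond and C1-N3 drops to a single bond. The product is a bicycle of two four-membered rings that share C1-C9: one holds C7 and N3, the other the methylene group and the amine nitrogen. C1 and C9 are the two fusion carbons, each bearing one hydrogen, and C7 bears the hydroxyl group on its double bond to N3. B3LYP-D3(BJ)/def2-SVP, gas phase, for energies, geometries and harmonic frequencies alike; in this class one molecule passes through the saddle point, and both barriers count from the minimum at the reactant end of the path. Zero-point energy is what a molecule's vibrations keep at absolute zero; a barrier takes in its change from starting point to saddle point. In electronic energy the barrier is 64.4 kcal/mol, with zero-point energy 62.9 kcal/mol: this step's correction comes to -1.5 kcal/mol. 190 of this class's steps give a median correction of -0.9 kcal/mol; their middle four fifths span -1.7 kcal/mol to -0.4 kcal/mol; the step told here lies inside that range. For a further step of the class: its electronic barrier less 0.9 kcal/mol, margin 0.8 kcal/mol: enough in at least four of five counted steps. For this step the median correction gives 63.5 kcal/mol, the computed barrier 62.9 kcal/mol: a gap of 0.6 kcal/mol, inside the margin.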